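In `O=[N+]([O-])[C:8](CCC/[CH:7]=[CH:4]/[CH:1]=[CH2:2])=[CH2:5]>>O=[N+]([O-])[C@@:8]12CCC[C@@H:7]1[CH:4]=[CH:1][CH2:2][CH2:5]2`, C2-C5 and C7-C8 have to be made; what becomes of the other bonds around them?

The step drawn here, read from left to right, is an intramolecular Diels-Alder reaction.

Take the left side of the arrow first, because the answer starts there. The reactant is one open chain with a double bond at each end. At one end lies a conjugated diene over C7, C4, C1 and C2, with its double bonds between C7 and C4 and between C1 and C2. At the other end lies a double bond between C8 and C5. Both C2 and C5 are terminal methylene carbons. C8 carries a nitro group, C7 carries one hydrogen, and three methylene groups link C7 to C8.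

Now the right side. The product is one molecule with two fused rings, a six-membered ring and a five-membered ring. C2-C5 forms between the two methylene ends, and C7-C8 forms between the two carbons that carry the chain. The double bonds C2-C1, C4-C7 and C5-C8 each drop to a single bond, and C1-C4 rises to a double bond. The two rings share C7-C8, and the three methylene groups span that bond. In the product, C8 bears the nitro group and C7 bears its one hydrogen.

Reaction energies are differences between the reactant and the product, each at its lowest located minimum; the energies are electronic, in the gas phase; the geometries come from B3LYP-D3(BJ)/def2-SVP and stay the same at both levels.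

For this step the calculation gives a reaction energy of -36.6 kcal/mol at B3LYP-D3(BJ)/def2-SVP and of -30.2 kcal/mol at B3LYP-D3(BJ)/def2-TZVP; that is a shift of +6.4 kcal/mol.

Over 360 counted steps of this class, the shift has its median at +6.1 kcal/mol; +5.0 kcal/mol to +7.9 kcal/mol holds eight of ten; among those counted, this step lies inside that span.

For a further step in this class, the class's rule gives its reaction energy at B3LYP-D3(BJ)/def2-TZVP as the one at B3LYP-D3(BJ)/def2-SVP plus 6.1 kcal/mol, usually to within 1.8 kcal/mol, that span's farthest reach from its median; that margin is on the change of level alone.

This step by the rule: -36.6 kcal/mol plus 6.1 kcal/mol comes to -30.5 kcal/mol; the value computed at B3LYP-D3(BJ)/def2-TZVP is -30.2 kcal/mol, 0.3 kcal/mol away, inside the margin.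

How often such an estimate holds was counted on some computed cases of the class; for further cases it may hold less often.

B3LYP-D3(BJ)/def2-TZVP puts this step's reaction energy too high: on the same geometries ωB97M-V/def2-TZVP gives -40.3 kcal/mol.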